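`C[C:5]#[N+:6][CH-:7][C:4](Oc1ccccc1)=[C:2](C)[CH3:10]`

Both reactions keep one frame and one job. C5 is triple-bonded to N6 and carries a methyl group, N6 is bonded to C7, C7 to C4, C4 is double-bonded to C2, and C2 bears two methyl groups, one of them the C10 methyl that holds H10. The phenoxy member is drawn as `C[C:5]#[N+:6][CH-:7][C:4](Oc1ccccc1)=[C:2](C)[CH3:10]>>C/[CH:5]=[N:6]/[CH:7]=[C:4](/Oc1ccccc1)[C:2](C)=[CH2:10]` and the bromo member as `C[C:5]#[N+:6][CH-:7][C:4](Br)=[C:2](C)[CH3:10]>>C/[CH:5]=[N:6]/[CH:7]=[C:4](/Br)[C:2](C)=[CH2:10]`.

Read from left to right, the drawings say that H10 leaves C10 and lands on C5. H10-C5 forms and H10-C10 breaks in the same step. C10-C2 rises to a double bond, C4-C7 rises to a double bond, C5-N6 drops to a double bond, and C2-C4 drops to a single bond.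

The one thing swapped is the group on C4: an oxygen carrying a phenyl ring in one reaction, a bromine atom in the other. C4 gains and loses no bond of its own, though it is an end of both C2-C4 and C4-C7. It stands two bonds from C10 and three from C5. The group on C4 is bonded to none of H10, C10 and C5.

What does a swap at that distance do to the barrier? Does it reach the moving hydrogen at all? Does the step end at another energy?

What follows is electronic energy at ωB97M-V/def2-TZVP on geometries from B3LYP-D3(BJ)/def2-SVP in the gas phase, with each barrier counted from the reactant at its lowest located minimum, wherever nothing else is named. On the height of the barrier, going from the phenoxy member to the bromo member lowers the barrier in electronic energy above the reactant at its lowest located minimum at ωB97M-V/def2-TZVP//B3LYP-D3(BJ)/def2-SVP in the gas phase by 2.5 kcal/mol, from 15.9 kcal/mol to 13.4 kcal/mol.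

Now the transition states, one member at a time. By bond order is meant the Wiberg bond order in the IAO basis, by charge the IAO charge, at B3LYP-D3(BJ)/def2-SVP. The group stands two bonds from C10. The bond to ask about next is H10-C10, the one being given up, and then H10-C5, the one being made. How long are the two at the saddle point? H10-C5 at the transition state of the phenoxy member, 1.45 Å, is longer than H10-C10, 1.29 Å. Turning to the other group, H10-C5 at the transition state of the bromo member, 1.45 Å, is longer than H10-C10, 1.29 Å.

How far has each of the two bonds come? At the transition state of the phenoxy member, H10-C10 and H10-C5 are about equally far along, and H10-C10 and H10-C5 are about equally far along at the transition state of the bromo member. And where on the path does the saddle point sit? The transition state is central in both members.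

Does the charge on the moving hydrogen shift with the group on C4, or the charge on the carbons that trade it? Set side by side, the two members are about the same in the H10-C5 distance, the H10-C10 distance, the charge on H10, the charge on C10 and the charge on C5, all at the transition state.

Where does the step end? In the calculation, the reaction energy in electronic energy between the reactant and the product, each at its lowest located minimum at ωB97M-V/def2-TZVP//B3LYP-D3(BJ)/def2-SVP in the gas phase for the phenoxy member, -25.8 kcal/mol, and that for the bromo member, -26.1 kcal/mol, are about the same.

Back at the barriers, the barrier in electronic energy above the reactant at its lowest located minimum at B3LYP-D3(BJ)/def2-SVP in the gas phase for the bromo member, 11.2 kcal/mol, is lower than that for the phenoxy member, 13.4 kcal/mol.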